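In `[H]/N=[CH:7]/[N+:5](=[CH:3]/C)[CH-:6]C>>[H]/N=[CH:7]/[CH:6](C)/[N:5]=[CH:3]\C`, the reactant has a methyl group on C3 and another on C6, a hydrogen on each of these two carbons, and a hydrogen on C7, whose other substituent is an imine nitrogen that carries a hydrogen of its own. This step is classed by the bonds that change in it: a carbon-carbon bond forms and a carbon-nitrogen bond breaks; the other members are steps that start from one molecule, taken from a public data set and computed anew, that share this pattern. The sorting looks at the changing bonds and at which of them share an atom, at nothing beyond in the molecule; the members hold up to 10 non-hydrogen atoms. The reactant is a single open-chain molecule with N5 at its centre, bonded to three carbons: to C3 by a double bond, and to C6 and C7 by single bonds. N5 bears a formal positive charge and C6, its neighbour, a formal negative charge, which leaves the molecule neutral overall with opposite charges on two adjacent atoms. C6 and C7 are both attached to N5 and stand one atom apart in the drawing. The step joins these two carbons: C6-C7 forms and C7-N5 breaks, and the two changing bonds share C7. The product is an uncharged open-chain molecule with two imine groups. C6-C7 is its new bond. C6 now bears a hydrogen, the methyl group, N5 and C7; N5 bears C3 and C6; C7 bears its hydrogen, the imine nitrogen and C6. In this class one molecule passes through the saddle point; its barriers here are measured from the minimum at the reactant end of the path, at B3LYP-D3(BJ)/def2-SVP, on that level's own geometries and harmonic frequencies, the gas ideal at 1 atm, 298.15 K. Three terms lead from the electronic barrier to the free energy of activation: zero-point energy, thermal enthalpy, and minus the temperature times the entropy, each as a change. This step's barrier goes from 24.4 kcal/mol in electronic energy to 23.7 kcal/mol in free energy: by -0.7 kcal/mol. 135 of this class's steps give a median correction of -1.6 kcal/mol; their middle four fifths span -3.1 kcal/mol to -0.2 kcal/mol; the step told here lies inside that range. With 1.6 kcal/mol taken off, the electronic barrier met the barrier in free energy within 1.5 kcal/mol in at least four of five counted steps; the same serves for a further step of the class. On this step the rule predicts 22.8 kcal/mol, the calculation finds 23.7 kcal/mol, 0.9 kcal/mol away, inside the margin.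

How often such an estimate holds was counted on some computed cases of the class; for further cases it may hold less often.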